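Notes to self on the ring cleavage of `CC1=CCCCC1=O`, labelled `C[C:9]1=[CH:8][CH2:4][CH2:2][CH2:6][C:3]1=O`. Two bonds have to go: C6-C3 breaks and C2-C4 breaks. Nothing new forms between atoms that were unbonded; everything else is a shift of bond order among neighbours. C6-C2 rises to a double bond, and that pair of methylene carbons leaves as `C=C`. C4-C8 rises to a double bond, C9-C8 drops to a single bond, and C3-C9 rises to a double bond. What remains of the ring is `C=CC(C)=C=O`, with labels `C[C:9](=[C:3]=O)[CH:8]=[CH2:4]`: the carbonyl carbon C3 now carries double bonds on both sides, and C9 keeps its methyl group and holds the vinyl end made of C8 and C4.

The starting ring has six members, all carbon: C9, C8, C4, C2, C6, C3. Every one of them takes part in a bond that changes, so the reacting atoms at the transition state form a ring of six atoms as well.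

Questions to carry along the path. How do the two breaking bonds stand relative to each other? Where in the stretch of bond change does the transition state lie? How high is the top?

Conventions, so I do not have to look them up again: charges are IAO charges and bond orders are Wiberg bond orders in the IAO basis; barriers are counted from the minimum at the reactant end of the path; unless something else is named they are given in electronic energy, in the gas phase, at B3LYP-D3(BJ)/def2-SVP.

Start near the reactant end and look at the two ring bonds on either side of the C6 and C2 pair. In the calculation, 5% into the stretch of the path in which the bonds change, the electronic energy at B3LYP-D3(BJ)/def2-SVP in the gas phase stands at 24.8 kcal/mol above the minimum at the reactant end of the path; C6-C3 is 1.66 Å long (bond order 0.91), C2-C4 is 1.73 Å long (0.95).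

Next thing to check is how the changes are spread over the path. Along the path the bonds change in one stage. For the two breaking bonds, C6-C3 is half changed at 50% of the stretch of the path in which the bonds change, and C2-C4 is half changed at 50% of that stretch.

Now the top. The transition state lies at 62% of that stretch, and judged by how far the bond changes have come, the transition state is late. On the relative standing of the two cleavages there, C2-C4 and C6-C3 are about equally far along at the transition state.

How high is it? The path's own top corresponds to a barrier of 74.0 kcal/mol in electronic energy above the minimum at the reactant end of the path at B3LYP-D3(BJ)/def2-SVP in the gas phase. A single-point energy on the same geometries yields a barrier of 79.3 kcal/mol in electronic energy above the minimum at the reactant end of the path at ωB97M-V/def2-TZVP//B3LYP-D3(BJ)/def2-SVP in the gas phase.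

Last, go past the top toward the product end and look again at the same two distances, the ones separating the two-carbon fragment from C3 and from C4. On that side of the path, 76% into the stretch of the path in which the bonds change, the electronic energy at B3LYP-D3(BJ)/def2-SVP in the gas phase stands at 71.6 kcal/mol above the minimum at the reactant end of the path; C6-C3 is 2.37 Å long (bond order 0.16), C2-C4 is 2.44 Å long (0.16).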